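Reading `CCC[C:1]#[N+:8][S-:2].c1coc([CH:9]=[CH2:4])n1>>CCC[C:1]1=[N:8][S:2][C@H:9](c2ncco2)[CH2:4]1` for what has to be made and broken, I need two new bonds, C1-C4 and S2-C9. C1-N8 drops to a double bond, C4-C9 drops to a single bond, and nothing comes apart outright.

Now the partners, one at a time, the way I would look over two bottles on the shelf. The nitrile sulfide `CCC[C:1]#[N+:8][S-:2]` carries a propyl chain on C1. C1 is triply bonded to N8, N8 is singly bonded to S2, and as drawn N8 has a formal positive charge and S2 a formal negative one. That gives a chain of three atoms with a carbon at one end and a sulfur at the other. The second partner, `c1coc([CH:9]=[CH2:4])n1`, is an oxazole ring with a vinyl group on the ring carbon between oxygen and nitrogen. C9 is the vinyl carbon attached to the ring, and C4 is the bare methylene end.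

Next I match up the ends. The carbon end of the chain, C1, takes the methylene end, C4, and the sulfur end, S2, takes C9, the carbon that bears the oxazole. That pairing is the regiochemistry as drawn: in the product, sulfur is bonded to the carbon with the oxazole on it. Three atoms from one partner and two from the other make the five-membered ring of `CCC[C:1]1=[N:8][S:2][C@H:9](c2ncco2)[CH2:4]1`. Walking round it gives C1, N8, S2, C9, C4 and back to C1. The nitrogen-sulfur link stays in place, the propyl chain stays on C1, and the oxazole ring stays on C9, drawn unchanged. C9 carries one hydrogen and is drawn as a stereocentre, and the formal charges of the starting chain are gone from the drawing.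

Energies are electronic, at B3LYP-D3(BJ)/def2-SVP; the barrier is counted from the complex of the two partners; each number in a solvent rests on single points at the gas-phase geometries and is set against the gas phase; 0.5 kcal/mol or less counts as about the same. For this ring closure the calculation gives a barrier of 8.4 kcal/mol in the gas phase. Acetonitrile raises the barrier by 1.8 kcal/mol in the conductor-like model and raises it by 1.7 kcal/mol in SMD. Toluene raises the barrier by 0.9 kcal/mol in the conductor-like model and raises it by 1.1 kcal/mol in SMD. Acetonitrile leaves the barrier 0.9 kcal/mol above where toluene leaves it, both in the conductor-like model. By charge is meant the IAO charge. The labelled atoms are C1, N8 and S2 of the nitrile sulfide and C4 and C9 of the vinyl group; C1-C4 and S2-C9 form, C1-N8 drops to a double bond and C4-C9 drops to a single bond. Signs aside, the labelled atoms bear about as much charge at the transition state as at the reactant end of the path. In every 100 steps computed alike whose labelled atoms bear about as much charge, signs aside, at the transition state, acetonitrile in the conductor-like model lowers the barrier in 51, raises it in 16 and leaves it about the same in 33: this step belongs to the 16 with the higher barrier; in SMD acetonitrile raises this step's barrier.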